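In `[H]/N=C(N)/[N:1]=[C:3](\N)[C:4](=C)C` the imine nitrogen N1 is doubly bonded to C3 and carries on its other side an amidine carbon with an amino group and an imino group. C3 bears an amino group of its own and is joined to C4, the inner carbon of an isopropenyl group, which holds a methylene end and a methyl group. The product `[H]/N=C(\N)[N:1]([C:4](=C)C)[C-:3]=[NH2+]` keeps the same atoms in a different arrangement: the isopropenyl group now sits on N1, and C3 is left with two neighbours only, N1 and its former amino nitrogen. As drawn, C3 has a formal negative charge and that nitrogen a formal positive charge. Reading one structure against the other, C4-N1 forms and C3-C4 breaks, while C3-N1 drops to a single bond and the bond from C3 to its former amino nitrogen rises to a double bond. The isopropenyl group thus moves from one atom to its direct neighbour, and the three reacting atoms N1, C3 and C4 form a ring of three atoms at the saddle point. Two questions are open. How high is the barrier for such a shift? How much does that number move when the same structures are evaluated at other levels? The saddle point and the minima on both sides were optimised at B3LYP-D3(BJ)/def2-SVP, and every other level is a single point on those structures. For the energies, what follows is electronic energy at B3LYP-D3(BJ)/def2-SVP in the gas phase wherever nothing else is named, with each barrier counted from the minimum at the reactant end of the path. For the shift of C4 from C3 to N1 the calculation gives a 74.2 kcal/mol barrier in electronic energy above the minimum at the reactant end of the path at B3LYP-D3(BJ)/def2-SVP in the gas phase. The product end of the path lies at a 40.0 kcal/mol reaction energy in electronic energy between the minima at the two ends of the path at B3LYP-D3(BJ)/def2-SVP in the gas phase. The nearest level by name leaves out the dispersion term, and there the calculation gives a 74.9 kcal/mol barrier in electronic energy above the minimum at the reactant end of the path at B3LYP/def2-SVP//B3LYP-D3(BJ)/def2-SVP in the gas phase. As for that term, at B3LYP-D3(BJ)/def2-SVP, in electronic energy, the D3(BJ) dispersion term moves the barrier, counted from the minimum at the reactant end of the path, by 0.7 kcal/mol, which counts as about the same. The reaction energy at the same level is given as a 41.1 kcal/mol reaction energy in electronic energy between the minima at the two ends of the path at B3LYP/def2-SVP//B3LYP-D3(BJ)/def2-SVP in the gas phase. Next comes the level with another functional and the triple-zeta basis set, where the calculation gives a 73.5 kcal/mol barrier in electronic energy above the minimum at the reactant end of the path at M06-2X/def2-TZVP//B3LYP-D3(BJ)/def2-SVP in the gas phase. Against the level of the geometry, going from B3LYP-D3(BJ)/def2-SVP to M06-2X/def2-TZVP//B3LYP-D3(BJ)/def2-SVP, in electronic energy in the gas phase, moves the barrier, counted from the minimum at the reactant end of the path, by 0.7 kcal/mol, which counts as about the same. Between the two ends of the path the calculation gives a 38.5 kcal/mol reaction energy in electronic energy between the minima at the two ends of the path at M06-2X/def2-TZVP//B3LYP-D3(BJ)/def2-SVP in the gas phase. The remaining level gives a 74.9 kcal/mol barrier in electronic energy above the minimum at the reactant end of the path at ωB97M-V/def2-TZVP//B3LYP-D3(BJ)/def2-SVP in the gas phase. For the two minima it gives a 37.8 kcal/mol reaction energy in electronic energy between the minima at the two ends of the path at ωB97M-V/def2-TZVP//B3LYP-D3(BJ)/def2-SVP in the gas phase. For the barrier, going from B3LYP-D3(BJ)/def2-SVP to ωB97M-V/def2-TZVP//B3LYP-D3(BJ)/def2-SVP, in electronic energy in the gas phase, moves the barrier, counted from the minimum at the reactant end of the path, by 0.7 kcal/mol, which counts as about the same.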